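`C[Si](C)(C)[C:4]1=[CH:5][O:3][C@@H:9]1C`

O3-C9, O3-C5, C4-C9 and C5-C4 are the bonds to track in `C[Si](C)(C)[C:4]1=[CH:5][O:3][C@@H:9]1C>>C[Si](C)(C)/[C:4](=[CH:9]\C)[CH:5]=[O:3]`. The step drawn here, read from left to right, is a four-electron ring opening of a 2H-oxete.

Reading the left side, `C[C@H:9]1[O:3][CH:5]=[C:4]1[Si](C)(C)C`, atom by atom: a four-membered ring made of C4, C5, O3 and C9. C4 and C5 share the ring's one double bond, C5 is bonded to O3, O3 to C9, and C9 back to C4. The right side, `C/[CH:9]=[C:4](/[CH:5]=[O:3])[Si](C)(C)C`, has no ring at all: it is an open chain with an aldehyde at C5 and a carbon-carbon double bond between C4 and C9.

Bookkeeping, for my own use. O3-C9 breaks, and that opens the ring. O3-C5 rises to a double bond, which gives the carbonyl of the aldehyde. C4-C9 rises to a double bond. C5-C4 drops to a single bond. The count: one bond breaks, three bonds change order, and no bond forms between atoms that were apart. The connectivity now reads O3 to C5 to C4 to C9.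

Now what the reacting atoms carry. C4 bears the trimethylsilyl group on both sides of the arrow, and it is the one ring carbon with no hydrogen. C4 is bonded to both C5 and C9, so the silicon stands right next to two of the carbons in the changing bonds. C5 bears one hydrogen on both sides: an alkene hydrogen on the left, the aldehyde hydrogen on the right. C9 bears a methyl group and one hydrogen, and on the left it is the ring's one stereocentre, drawn with a defined configuration. On the right C9 is an alkene carbon, and the double bond to C4 is drawn with a defined geometry: the methyl group on C9 is on the same side as the trimethylsilyl group on C4, opposite the aldehyde carbon C5. O3 carries no substituent: it has two ring bonds on the left and is the carbonyl oxygen on the right.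

Counted from the minimum at the reactant end of the path, the energies are electronic, at B3LYP-D3(BJ)/def2-SVP in the gas phase; how far a bond has come is measured by the share made of its change in Wiberg bond order from end to end of the path. The step has a barrier of 22.8 kcal/mol and a reaction energy of -21.2 kcal/mol. The saddle point in numbers: O3-C9 2.01 Å (bond order 0.49). At the saddle point the breaking bond has come 50% of its way; its class, 209 steps computed alike, has a median of 48%, with eight of ten from 45% to 57%: this step lies inside that span. Cut in two at their median reaction energy, -27.6 kcal/mol, these steps part so: the more downhill half has its saddle points at a median of 48%, the other half at 50%: 2 points apart, the more downhill half the less far along, but step by step the tie is weak (a correlation of +0.23 between reaction energy and progress; under +0.50): in this class the two halves do not part clearly; this step is of the less downhill half. Three classes computed alike, in the order of their median reaction energies, each with that median and with the median of how far the bonds have come at its saddle points: a 1,3-dipolar cycloaddition of an azomethine imine to an alkene, 120 steps: -37.5 kcal/mol, 31%; this step's class, 209 steps: -27.6 kcal/mol, 48%; a loss of carbon monoxide from a furan-2,3-dione to an alpha-oxoketene, 158 steps: +18.8 kcal/mol, 69%. On a next step of this step's class allow for 9 points to either side of the class's median: eight of ten or more of its steps lie within that.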